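In `C[B:9](C)[C@H:6]1[CH:4]=[CH:5][CH:8]=[C:7]1F>>C[B:9](C)[C@@H:4]1[CH:6]=[C:7](F)[CH:8]=[CH:5]1` one bond has to be made, B9-C4, and one has to be broken, B9-C6. The step drawn here, read from left to right, is a [1,5]-sigmatropic shift of a boryl group around a cyclopentadiene ring.

The reactant is a five-membered carbon ring with one saturated member, C6. That carbon carries a hydrogen and the boron atom B9, and B9 carries two methyl groups, which gives boron three bonds to carbon and nothing else. C6 has two ring neighbours, C4 and C7, and these are the two ends of the diene. C4 and C5 are joined by a double bond, C5 and C8 by a single bond, C8 and C7 by a double bond, and C7 and C6 by a single bond. C4, C5 and C8 each carry one hydrogen, and C7 carries the fluorine. The boron atom starts on the carbon next to the fluorine-bearing carbon, and it has to reach C4, the other neighbour of C6. The hydrogens stay where they are, the fluorine stays on C7, and the methyl groups stay on B9. What must change along with the boron is the ring's double bonds. In the product, again a five-membered ring, C4 is the saturated member, bearing its hydrogen and the boron atom, while C6-C7 rises to a double bond, C5-C8 rises to a double bond, and C4-C5 and C8-C7 each drop to a single bond. C6 now bears its hydrogen alone. In the reactant B9 and the fluorine stand on neighbouring ring carbons, C6 and C7; in the product they stand on C4 and C7, with C6 between them.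

Both barriers are electronic energies in the gas phase, counted from the reactant at its lowest located minimum, on geometries from B3LYP-D3(BJ)/def2-SVP. -0.4 kcal/mol: by so much this step's barrier moves from B3LYP-D3(BJ)/def2-SVP, 3.5 kcal/mol, to ωB97M-V/def2-TZVP, 3.1 kcal/mol. Of its class 38 steps are computed alike: for them that move has a median of -1.2 kcal/mol, and eight of ten lie between -2.2 kcal/mol and -0.5 kcal/mol: this step lies over the upper end of that span. A next step of this class computed alike: its barrier at B3LYP-D3(BJ)/def2-SVP plus the class's median, give or take 1.0 kcal/mol, is what to expect at ωB97M-V/def2-TZVP: it held in eight of ten or more of these steps. For this step the sum is 2.3 kcal/mol and the barrier at ωB97M-V/def2-TZVP 3.1 kcal/mol: 0.8 kcal/mol apart, within the allowance; that allowance is the span's longer side: a step can lie beyond the nearer end of the span and within the allowance; with nothing added the two barriers lie 0.4 kcal/mol apart; this step is one of the 38 steps counted.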